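Which bonds have to be made and broken in `C[N:4]([C:8](CC#N)=[O:9])[Si:5](C)(C)C>>C/[N:4]=[C:8](\CC#N)[O:9][Si:5](C)(C)C`? Si5-O9 forms and Si5-N4 breaks.

As drawn, from left to right, this step is a 1,3-shift of a silyl group from nitrogen to oxygen.

What is the starting molecule? It is an amide, `C[N:4]([C:8](=[O:9])CC#N)[Si:5](C)(C)C`. N4 carries three groups: a methyl group, the trimethylsilyl group through Si5, and the acyl carbon C8. C8 carries O9 as a carbonyl oxygen and, as its third substituent, a methylene carbon that ends in the cyano group.

How are the two atoms that exchange silicon related? N4 and O9 are both bonded to C8, and in the reactant O9 bears nothing else. Si5 has three methyl groups besides its bond to N4.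

What is new in the product, `C/[N:4]=[C:8](\CC#N)[O:9][Si:5](C)(C)C`? N4-C8 rises to a double bond and C8-O9 drops to a single bond. O9 now links C8 to the trimethylsilyl group, while N4 bears the methyl group and its double bond to C8. The molecule is a silyl imidate, and C8 now has no carbonyl oxygen.

On geometries from B3LYP-D3(BJ)/def2-SVP throughout: electronic energies in the gas phase, with barriers from the reactant at its lowest located minimum. -0.1 kcal/mol: by so much this step's barrier moves from B3LYP-D3(BJ)/def2-SVP, 19.9 kcal/mol, to B3LYP-D3(BJ)/def2-TZVP, 19.8 kcal/mol. For that change the class's median is -0.5 kcal/mol over 185 steps computed alike; eight of ten lie between -0.9 kcal/mol and -0.2 kcal/mol; this step lies over the upper end of that span. Take the barrier at B3LYP-D3(BJ)/def2-SVP of a next step computed alike and add the median of its class; the barrier at B3LYP-D3(BJ)/def2-TZVP should lie within 0.4 kcal/mol of that: of the steps counted, eight of ten or more bear that out. Taken as it is, this step's barrier at B3LYP-D3(BJ)/def2-SVP misses the one at B3LYP-D3(BJ)/def2-TZVP by 0.1 kcal/mol; once the median is added the distance is 0.4 kcal/mol (the sum: 19.4 kcal/mol): within the allowance; on this step the median added makes the miss larger, not smaller; the allowance is the greater distance from the median to an end of the span, so a step past the end nearer the median may still lie within it. The 185 steps counted include this step.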